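As drawn in `CC(=O)/[CH:9]=[N+:8](\C)[CH2-:1].CO/[CH:3]=[CH:6]/C>>CO[C@H:3]1[C@H:9](C(C)=O)[N:8](C)[CH2:1][C@@H:6]1C`, an acetyl group sits on C9 of one molecule, while the other carries a methoxy group on C3 and a methyl group on C6. As drawn, from left to right, this step is a 1,3-dipolar cycloaddition of an azomethine ylide to an alkene. The ylide `CC(=O)/[CH:9]=[N+:8](\C)[CH2-:1]` is a chain of three atoms, C9, N8 and C1. N8 bears a methyl group and the formal positive charge and is double-bonded to C9, which also holds one hydrogen; C1 is a methylene end with the formal negative charge. The alkene `CO/[CH:3]=[CH:6]/C` has one hydrogen on each of C3 and C6, and its methoxy and methyl groups stand trans across the double bond. Two bonds form, C9-C3 and C1-C6, joining the ends of the ylide chain to the two alkene carbons, and C3-C6 and C9-N8 each drop to a single bond. The product `CO[C@H:3]1[C@H:9](C(C)=O)[N:8](C)[CH2:1][C@@H:6]1C` is a neutral five-membered ring of four carbons and N8, in which C3, C6 and C9 are now stereocentres. Electronic energies in the gas phase, barriers from the separated molecules; both levels on geometries from B3LYP-D3(BJ)/def2-SVP. The path computed for this step runs through the endo saddle point. Endo and exo go by the alkene's methyl group here, and not by its ether group. +4.3 kcal/mol: by so much this step's barrier moves from B3LYP-D3(BJ)/def2-SVP, 4.0 kcal/mol, to B3LYP-D3(BJ)/def2-TZVP, 8.3 kcal/mol. In its class the 170 steps computed alike have a median move of +3.6 kcal/mol; the middle eight tenths reach from +2.7 kcal/mol to +4.7 kcal/mol: this step lies inside that span. Add the class's median to a barrier at B3LYP-D3(BJ)/def2-SVP: in eight of ten or more of these steps the sum lay within 1.1 kcal/mol of the barrier at B3LYP-D3(BJ)/def2-TZVP; on a next step of the class allow for as much. Left as they are, this step's two barriers are 4.3 kcal/mol apart; the sum with the median is 7.6 kcal/mol, 0.7 kcal/mol the distance left: within the allowance. This step belongs to the 170 steps counted.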